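What sits around the reacting atoms? Two ketenes, `C[C:4](=[O:9])[C:2](=[C:1]=[O:6])C1OCCO1` and `C[C:4](=[O:9])[C:2](=[C:1]=[O:6])c1cccnc1`, each meet the same alkyne, `[CH:3]#[C:7]OC`. In both ketenes C2 is bonded to the ketene carbon C1, which carries O6, and to C4, the carbonyl carbon of an acetyl group with its oxygen O9. The third group on C2 is what varies: a 1,3-dioxolan-2-yl group in one member and a 3-pyridyl group in the other. The alkyne brings C3, which bears a hydrogen, and C7, which bears the methoxy group.

Which bonds are new? O9-C7 and C1-C3 form, and the ring closes to give `CO[c:7]1[cH:3][c:1](=[O:6])[c:2](C2OCCO2)[c:4](C)[o:9]1` in the 1,3-dioxolan-2-yl member and `CO[c:7]1[cH:3][c:1](=[O:6])[c:2](-c2cccnc2)[c:4](C)[o:9]1` in the 3-pyridyl member. The varied group therefore stands on an atom that makes no new bond to the alkyne, directly next to C1, one end of the new carbon-carbon bond.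

What might such a group do? The forecaster reasoned that the 3-pyridyl ring would conjugate with the ketene and, mistakenly, that it would spread the charge developing at C1; the ring can delocalise charge at C2, not at C1. It expected the 1,3-dioxolan-2-yl group to offer no such conjugation and to stand in the way of C3 on its approach to C1. The forecaster concluded that the 3-pyridyl member would have the lower barrier. The forecaster judged the size of the gap from the seat of the group on an internal carbon of the oxadiene. Energies are given in electronic energy at ωB97M-V/def2-TZVP//B3LYP-D3(BJ)/def2-SVP in the gas phase, unless something else is named, and a barrier is counted from the separated molecules. On the ranking of the two members, the blind forecast that the 3-pyridyl member would have the lower barrier holds: the barrier in electronic energy above the separated molecules at ωB97M-V/def2-TZVP//B3LYP-D3(BJ)/def2-SVP in the gas phase for the 1,3-dioxolan-2-yl member, 12.1 kcal/mol, is higher than that for the 3-pyridyl member, 11.0 kcal/mol. The blind forecast of 1.5 kcal/mol for the gap by which the 3-pyridyl member would lie below the other, both barriers taken in electronic energy above the separated molecules at ωB97M-V/def2-TZVP//B3LYP-D3(BJ)/def2-SVP in the gas phase, came out 0.4 kcal/mol too large, which counts as a hit.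

What does the exchange of groups do to the barrier itself? The barrier in electronic energy above the separated molecules at ωB97M-V/def2-TZVP//B3LYP-D3(BJ)/def2-SVP in the gas phase of the 1,3-dioxolan-2-yl member lies 1.1 kcal/mol above that of the 3-pyridyl member.

How do the transition states compare? Bond orders are Wiberg bond orders in the IAO basis, at B3LYP-D3(BJ)/def2-SVP. The group on C2 stands next to C1. The bond to ask about next is C1-C3, and then O9-C7. At the transition state of the 1,3-dioxolan-2-yl member, C1-C3 is further along than O9-C7, and at the transition state of the 3-pyridyl member, O9-C7 is less advanced than C1-C3. Across the pair, the two members are about the same in the mean share of their change in bond order that the two forming bonds have made, the share of its change in bond order that O9-C7 has made, the share of its change in bond order that C1-C3 has made and the synchronicity, all at the transition state. On the position along the path, the transition state is early in both members.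

Where does the step end? From the separate reactants to the ring product, the reaction energy in electronic energy between the separate, relaxed molecules of the two sides at ωB97M-V/def2-TZVP//B3LYP-D3(BJ)/def2-SVP in the gas phase for the 1,3-dioxolan-2-yl member, -71.7 kcal/mol, is higher than that for the 3-pyridyl member, -73.0 kcal/mol.

What do the barriers look like at the level of the geometries? There the calculation has this pair: the barrier in electronic energy above the separated molecules at B3LYP-D3(BJ)/def2-SVP in the gas phase for the 3-pyridyl member, 5.6 kcal/mol, and that for the 1,3-dioxolan-2-yl member, 5.0 kcal/mol, are about the same.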